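`c1ccc([C:3]2=[CH:1][C@H:4]3[CH:5]=[CH:2][C@@H:8]2[CH2:6][CH2:10]3)nc1>>c1ccc(-[c:3]2[cH:8][cH:2][cH:5][cH:4][cH:1]2)nc1.[CH2:6]=[CH2:10]`

`c1coc([C:3]2=[CH:1][C@@H:4]3[CH:5]=[CH:2][C@H:8]2[CH2:6][CH2:10]3)c1>>c1coc(-[c:3]2[cH:8][cH:2][cH:5][cH:4][cH:1]2)c1.[CH2:6]=[CH2:10]`

Read from left to right, both reactions drawn here are of one class: each is a retro-Diels-Alder loss of an alkene from a bicyclooctadiene to an arene.

One group separates the two structures: the 2-pyridyl member carries a pyridine ring joined through the carbon next to its nitrogen, and the 2-furyl member carries a furan ring joined through the carbon next to its oxygen. The rest of each drawing is the same bicyclooctadiene skeleton. C4 and C8 are its bridgeheads, linked by three two-carbon bridges: C1 and C3 with a double bond between them, C5 and C2 with a double bond between them, and the saturated pair C6 and C10. In both reactions C8-C6 and C4-C10 break, and no new bond forms between atoms that were unbonded. The changed group sits on C3, where no bond forms or breaks. C3 is bonded directly to C8, which loses C6, and this puts the group next to a reacting atom. C4, which loses C10, lies two bonds from C3, through C1. The ring atoms C3, C1, C4, C5, C2 and C8 end as a benzene ring that still bears the group on C3. C10-C6 rises to a double bond, and C6 and C10 leave as ethene.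

The numbers compared are barriers at B3LYP-D3(BJ)/def2-SVP in the gas phase; the two barriers have the same kind of zero: the reactant at its lowest located minimum; both kinds of energy are computed on one set of geometries, optimised at B3LYP-D3(BJ)/def2-SVP, with the harmonic frequencies from there; no lower barrier is named where the two lie within 1.0 kcal/mol; a free energy here means 298.15 K and an ideal gas at 1 atm for every molecule.

In electronic energy the barrier is 29.0 kcal/mol for the 2-pyridyl member and 30.3 kcal/mol for the 2-furyl member; the 2-pyridyl member's is the lower by 1.3 kcal/mol.

For the 2-pyridyl member the barrier in free energy is 26.1 kcal/mol, for the 2-furyl member it is 26.8 kcal/mol: the two lie 0.7 kcal/mol apart, too close to call.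

Between electronic energy and free energy the two barriers move by -2.9 kcal/mol (the 2-pyridyl member) and -3.5 kcal/mol (the 2-furyl member); the 2-furyl member's barrier less the 2-pyridyl member's makes a gap of +1.3 kcal/mol before the change and of +0.7 kcal/mol after, a move of 0.6 kcal/mol.

Among 131 counted pairs that 111 reactions of the class form, a single barrier moves by a median of 2.9 kcal/mol, the gap of a pair by a median of 0.2 kcal/mol, signs left aside; eight of ten gaps stay within 0.6 kcal/mol; taken over the 62 pairs whose gap is called in electronic energy: the same order in free energy in 60, the other order in none, too close to call in 2; this pair is one of those counted.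

With a further pair of the class in view, the gap in free energy is estimated as the gap in electronic energy, plus or minus 0.6 kcal/mol in eight cases of ten; the barriers themselves move at least twice as far: 2.9 kcal/mol in the median against 0.2 kcal/mol; the 0.6 kcal/mol comes from the spread of the gaps' moves and says nothing of the error of the harmonic treatment.

Here the gap moves by 0.6 kcal/mol, which is within the allowance of 0.6 kcal/mol; the order of the two is called in electronic energy and too close to call in free energy.

How often such an estimate holds was counted on some computed cases of the class; for further cases it may hold less often.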